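Look at the two reactants as drawn before you think about any energy. The methyl member is `[H]/N=[C:3](\[N:5]=[C:4](C)C)[NH:9]C`, the amino member is `[H]/N=[C:3](\[N:5]=[C:4](C)C)[NH:9]N`. In both, N9 carries one hydrogen and is bonded to C3. C3 is bonded to N5, and N5 is doubly bonded to C4, which bears two methyl groups. What has to happen? The products are `[H]/N=[C:3]1\[N-:5][C:4](C)(C)[N@@H+:9]1C` and `[H]/N=[C:3]1\[N-:5][C:4](C)(C)[N@H+:9]1N`: N9-C4 forms, and C4-N5 drops to a single bond. As drawn, N9 then has a formal positive charge and N5 a formal negative one.

Where does the one change sit? Directly on N9, an atom that takes on a new bond. One reactant has a methyl group there, the other an amino group, and everything else is alike.

What would you expect from that alone? A forecaster who saw only the structures reasoned that the saddle point would carry much of the product's charge separation. It reasoned that the group on N9 should matter chiefly through how it treats a developing positive charge on that nitrogen. The forecaster thought that a methyl group would steady such a charge and would leave the attacking lone pair untouched. The amino group, it reasoned, might raise that lone pair and help the attack, but it expected the neighbouring nitrogen to pull electron density away inductively. With no solvent present, the forecaster expected the handling of the charge to outweigh the lone-pair effect. So the methyl member was expected to have the lower barrier, and the gap was expected to stay small because the two effects of the amino group would partly offset each other.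

Before any energy, a word on conventions: what follows is electronic energy at B3LYP-D3/TZVP in the gas phase wherever nothing else is named, with each barrier counted from the reactant as the data set optimised it on its own. The energies are the RGD1 data set's own, at B3LYP-D3/TZVP; the set assigned each saddle point to its reaction with a trained classifier and reports no path followed from any of them at a DFT level; bond orders and charges are ours, at B3LYP-D3(BJ)/def2-SVP on the data set's geometries. On which member has which barrier: the blind forecast that the methyl member would have the lower barrier does not hold: the barrier in electronic energy at B3LYP-D3/TZVP in the gas phase (above the reactant as the data set optimised it on its own) for the amino member, 42.2 kcal/mol, is lower than that for the methyl member, 43.9 kcal/mol. As for the size of the difference, the blind forecast of 2.0 kcal/mol for the gap by which the methyl member would lie below the other, both barriers taken in electronic energy at B3LYP-D3/TZVP in the gas phase (above the reactant as the data set optimised it on its own), came out 3.7 kcal/mol too large. Set from one member to the other, the barrier in electronic energy at B3LYP-D3/TZVP in the gas phase (above the reactant as the data set optimised it on its own) of the amino member lies 1.7 kcal/mol below that of the methyl member.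

Now put the two saddle points side by side. In each, the reacting atoms form a ring of four atoms. The changed group sits on N9, and the bond to ask about is N9-C4. How long is it? In the optimised structures, N9-C4 at the transition state of the amino member, 1.91 Å, is shorter than that bond at the transition state of the methyl member, 1.95 Å. For the position of the saddle point, the transition state is central in both members.

Next the charges on the two atoms of that bond, and note that the charges are IAO charges and the bond orders are of Wiberg's kind, in the IAO basis, at B3LYP-D3(BJ)/def2-SVP on the data set's geometries. For the nitrogen that carries the changed group, the charge on N9 at the transition state of the amino member, -0.18 e, is more positive than that at the transition state of the methyl member, -0.28 e. For its carbon partner, the charge on C4 at the transition state of the methyl member, 0.33 e, and that at the transition state of the amino member, 0.33 e, are about the same.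

And what of the product side? There, the reaction energy in electronic energy at B3LYP-D3/TZVP in the gas phase (between the molecules of the two sides, each as the data set optimised it on its own) for the methyl member, 37.0 kcal/mol, and that for the amino member, 37.0 kcal/mol, are about the same.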